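A: At the reactant end of the path stands `O=[N+]([O-])c1ccc([C:10]2=[C:5](Cl)[C:2](=[O:7])[C:4](=[O:9])[O:8]2)cc1`, a ring of five atoms with two neighbouring carbonyl groups.

B: Which atoms make up the ring?

A: O8, C10, C5, C2 and C4, in that order around it. C4 carries O9 and C2 carries O7, both as carbonyl oxygens. C5 carries the chlorine, C10 carries the aryl ring with the nitro group, and C5 and C10 share the ring's double bond.

B: What does the step do to this ring?

A: The step as drawn is `O=[N+]([O-])c1ccc([C:10]2=[C:5](Cl)[C:2](=[O:7])[C:4](=[O:9])[O:8]2)cc1>>[O+:9]#[C-:4].O=[N+]([O-])c1ccc([C:10](=[O:8])[C:5](Cl)=[C:2]=[O:7])cc1`.

A: As drawn, from left to right, this step is a loss of carbon monoxide from a furan-2,3-dione to an alpha-oxoketene.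

B: Which bonds does the drawing change?

A: Two bonds break, O8-C4 and C4-C2. C4 is bonded to O8, C2 and O9 and to nothing else, so C4 goes off with O9 and the ring is gone. C4-O9 rises to a triple bond.

B: Which atoms keep their partners?

A: O8 stays on C10, O7 stays on C2, and the chlorine stays on C5. In the open chain O8-C10 rises to a double bond, C2-C5 rises to a double bond, and C5-C10 drops to a single bond. The chain `[O:7]=[C:2]=[C:5](Cl)[C:10](=[O:8])c1ccc([N+](=O)[O-])cc1` then holds a carbonyl group at C10 and a ketene unit running through C5, C2 and O7.

B: What are the terms for the numbers?

A: The level is B3LYP-D3(BJ)/def2-SVP in the gas phase and the energies are given in electronic energy, unless something else is named; a barrier is counted from the minimum at the reactant end of the path. Bond orders are Wiberg bond orders in the IAO basis and charges are IAO charges.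

B: Both breaking bonds hang on one carbon. Do they change together or one after the other?

A: Along the path O8-C4 changes before C4-C2. The path runs in one stage.

B: How do O8-C4 and C4-C2 stand on the climb?

A: Look at these two bonds on C4: 24% into the stretch of the path in which the bonds change, the electronic energy at B3LYP-D3(BJ)/def2-SVP in the gas phase stands at 24.7 kcal/mol above the minimum at the reactant end of the path; O8-C4 is 1.84 Å long (bond order 0.49), C4-C2 is 1.73 Å long (0.72).

B: Where does the transition state lie?

A: The transition state lies at 55% of the stretch of the path in which the bonds change.

B: How high is it?

A: The calculation gives a barrier in electronic energy above the minimum at the reactant end of the path at B3LYP-D3(BJ)/def2-SVP in the gas phase that comes to 34.1 kcal/mol. Beside it stands a barrier in electronic energy above the minimum at the reactant end of the path at ωB97M-V/def2-TZVP//B3LYP-D3(BJ)/def2-SVP in the gas phase that comes to 31.8 kcal/mol.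

B: How far have the two breaking bonds come there?

A: The two breaking bonds have made 73% of their change in bond order at the transition state, on average: by that measure (under 40% early, over 60% late) it is late; where it lies on the way, in per cent of the stretch, is another measure.

B: And where do the two bonds on C4 stand at the close of the stretch?

A: Back at C4, 100% into the stretch of the path in which the bonds change, the electronic energy at B3LYP-D3(BJ)/def2-SVP in the gas phase stands at 30.3 kcal/mol above the minimum at the reactant end of the path; O8-C4 is 2.52 Å long (bond order 0.06), C4-C2 is 2.70 Å long (0.05). The point at 100% of that stretch is not the path's end: its energy stands 5.5 kcal/mol above the minimum at the product end of the path. The step comes out with a reaction energy of 24.8 kcal/mol in electronic energy between the minima at the two ends of the path at B3LYP-D3(BJ)/def2-SVP in the gas phase. On the same geometries the more reliable ωB97M-V/def2-TZVP gives this step a reaction energy of +17.2 kcal/mol.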